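Six atoms make up the ring in which the bonds change in `F/[CH:2]=[CH:9]/[CH:7]=[CH2:1].Fc1cccc([CH:6]=[O:5])c1>>Fc1cccc([C@@H:6]2[C@H:2](F)[CH:9]=[CH:7][CH2:1][O:5]2)c1`: C1, C7, C9 and C2 of the diene, and C6 and O5 of the carbonyl group. The step drawn here, read from left to right, is a hetero-Diels-Alder reaction of a diene with a heterodienophile. On the rim of that ring, C2 carries a fluorine atom and C6 carries the fluorinated benzene ring. C2-C6 forms, and C1-O5 closes the ring. C9-C7 rises to a double bond. C2-C9 drops to a single bond, C7-C1 drops to a single bond, and C6-O5 drops to a single bond. The transition state of this step is endo.

How high is the barrier of this step? What happens to that number when its starting point moves? What happens when the level of theory changes on the same structures? What happens when a continuum solvent enters the calculation?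

An energy needs a convention before it can be read. Unless something else is named, barriers are counted from the separated molecules and given in electronic energy, in the gas phase, at ωB97M-V/def2-TZVP//B3LYP-D3(BJ)/def2-SVP. On that convention, the saddle point carries a 25.3 kcal/mol barrier above the separated molecules, in electronic energy at ωB97M-V/def2-TZVP//B3LYP-D3(BJ)/def2-SVP in the gas phase.

Two partners offer two starting points for the count: the separated molecules and the complex that they form. How far apart do these two zeros lie? Counted from the complex of the two partners the barrier in electronic energy at B3LYP-D3(BJ)/def2-SVP in the gas phase is 4.1 kcal/mol higher than counted from the separated molecules. The depth of the complex is no sharp number here: in a double-zeta basis close partners borrow each other's basis functions, and that lowers both the complex and the transition state by a few kcal/mol against the separated molecules. That complex is the minimum at the reactant end of the path. For this starting point, the saddle point carries a 28.2 kcal/mol barrier above the complex of the two partners, in electronic energy at ωB97M-V/def2-TZVP//B3LYP-D3(BJ)/def2-SVP in the gas phase.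

The structures stay fixed for the next comparison, and only the level of theory changes. Level after level on the same structures (the saddle point and the minima on both sides, from B3LYP-D3(BJ)/def2-SVP), the barrier in electronic energy above the separated molecules in the gas phase reads 19.7 kcal/mol at B3LYP-D3(BJ)/def2-SVP, 19.3 kcal/mol at B3LYP-D3(BJ)/6-31G(d), 23.4 kcal/mol at M06-2X/6-311+G(d,p), 21.2 kcal/mol at M06-2X/6-31G(d) and 25.3 kcal/mol at ωB97M-V/def2-TZVP. Each of these readings can also be set against the level on which the geometry was optimised. In a first comparison, with B3LYP-D3(BJ)/def2-SVP as the reference, B3LYP-D3(BJ)/6-31G(d)//B3LYP-D3(BJ)/def2-SVP moves the barrier, counted from the separated molecules, by no more than 0.4 kcal/mol, in electronic energy in the gas phase: the two values count as about the same. In a second comparison, with B3LYP-D3(BJ)/def2-SVP as the reference, M06-2X/6-31G(d)//B3LYP-D3(BJ)/def2-SVP gives a barrier, counted from the separated molecules, that is 1.5 kcal/mol higher, in electronic energy in the gas phase. In a third comparison, with B3LYP-D3(BJ)/def2-SVP as the reference, M06-2X/6-311+G(d,p)//B3LYP-D3(BJ)/def2-SVP gives a barrier, counted from the separated molecules, that is 3.7 kcal/mol higher, in electronic energy in the gas phase.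

Two solvents come last, each under two continuum models. For the first solvent, at B3LYP-D3(BJ)/def2-SVP, in electronic energy, a conductor-like polarizable continuum model of acetonitrile in place of the gas phase raises the barrier, counted from the separated molecules, by 1.2 kcal/mol. With its other model, at B3LYP-D3(BJ)/def2-SVP, in electronic energy, the SMD (solvation model based on density) continuum model of acetonitrile in place of the gas phase moves the barrier, counted from the separated molecules, by 0.5 kcal/mol: the two values count as about the same. For the second solvent, at B3LYP-D3(BJ)/def2-SVP, in electronic energy, a conductor-like polarizable continuum model of toluene in place of the gas phase moves the barrier, counted from the separated molecules, by 0.6 kcal/mol: the two values count as about the same. With its other model, at B3LYP-D3(BJ)/def2-SVP, in electronic energy, the SMD (solvation model based on density) continuum model of toluene in place of the gas phase moves the barrier, counted from the separated molecules, by 0.5 kcal/mol: the two values count as about the same.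

Where does the step lead, once the new ring stands? The calculation finds a -16.7 kcal/mol reaction energy between the minima at the two ends of the path, in electronic energy at B3LYP-D3(BJ)/def2-SVP in the gas phase. The path ends with a -19.4 kcal/mol reaction energy between the minima at the two ends of the path, in electronic energy at ωB97M-V/def2-TZVP//B3LYP-D3(BJ)/def2-SVP in the gas phase.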